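`CO[C:11]1=[CH:1][C@@H:2]2[C:10](=O)[O:6][C@H:8]1[C:4](C(F)(F)F)=[C:5]2C`

The bonds to break and to make are C2-C10, C8-O6 and the ring bonds around them, in `CO[C:11]1=[CH:1][C@@H:2]2[C:10](=O)[O:6][C@H:8]1[C:4](C(F)(F)F)=[C:5]2C>>CO[c:11]1[cH:1][cH:2][c:5](C)[c:4](C(F)(F)F)[cH:8]1.O=[C:10]=[O:6]`. The step drawn here, read from left to right, is a retro-Diels-Alder loss of carbon dioxide from the bicyclic adduct of a 2-pyrone and an alkyne.

The reactant is a bicycle with two bridgehead carbons, C2 and C8, and each bears one hydrogen. Three two-atom bridges join them. One is the ester bridge: C10 is the carbonyl carbon, bonded to C2, and O6 is the ring oxygen, bonded to C10 and to C8. The second bridge is C1 and C11, joined by a double bond. C1 bears a hydrogen and is bonded to C2, while C11 bears the methoxy group and is bonded to C8. The third bridge is C5 and C4, also joined by a double bond. C5 bears a methyl group and is bonded to C2, while C4 bears the trifluoromethyl group and is bonded to C8. The two carbon bridges and the bridgeheads make up a six-membered carbon ring: C2, C1, C11, C8, C4, C5.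

Two bonds break, C2-C10 and C8-O6, and no new bond forms between atoms that were apart. The ester bridge leaves as carbon dioxide: O6-C10 rises to a double bond, and C10 keeps its carbonyl oxygen. In the carbon ring, C2-C1, C2-C5, C11-C8 and C8-C4 gain double-bond character, and C1-C11 and C5-C4 lose double-bond character. The new ring is a benzene ring, with the methoxy group on C11, the methyl group on C5, the trifluoromethyl group on C4, and one hydrogen each on C1, C2 and C8.

Counted from the reactant at its lowest located minimum; in this class one molecule passes through the saddle point; all at B3LYP-D3(BJ)/def2-SVP, geometries and harmonic frequencies too, as an ideal gas at 298.15 K and 1 atm. Added here are the changes in zero-point energy and thermal enthalpy and the entropy term, which is minus the temperature times the change in entropy. 20.5 kcal/mol in electronic energy, 17.8 kcal/mol in free energy: a correction of -2.7 kcal/mol. By itself the entropy term is -0.8 kcal/mol: on one molecule's way to the saddle point, translation and nearly all rotation stay as they were. Over 163 counted reactions of the class: a median of -1.9 kcal/mol, -2.2 kcal/mol to -1.5 kcal/mol for four in five; here it lies under that range. A margin of 0.4 kcal/mol around the electronic barrier less 1.9 kcal/mol took in at least four in five of these reactions: keep it for a further reaction. For this reaction the median correction gives 18.6 kcal/mol, the computed barrier 17.8 kcal/mol: a gap of 0.8 kcal/mol, outside the margin.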